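Groups around the reacting atoms, read off `n1n(C)cc(-c2nnc(cc2C)CNC(=O)N(C[CH:9]=[CH2:6])c2[c:8]c(nc(OCC)c2C)C)c1C(F)(F)F>>c1([c:8]2[CH2:6][CH:9]CN(c2c(c(n1)OCC)C)C(NCc1nnc(-c2cn(C)nc2C(F)(F)F)c(C)c1)=O)C`. C8 is the carbon with the open valence on the pyridine ring; one ring neighbour carries a methyl group and the other carries the urea nitrogen. That same nitrogen holds the allyl group, whose methylene is bonded to C9, and C9 is double-bonded to the terminal carbon C6. C6 bears two hydrogens and no substituent, C9 bears one hydrogen. Joining C6 to C8 closes a ring that takes in the urea nitrogen, and in the product the radical center is C9.

This is a six-membered ring closure by an aryl radical on an allyl group.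

Bond list: C6-C8 forms, and C6-C9 turns into a single bond. No bond breaks as drawn. How far apart are C6 and C8 at the transition state? How far has C6-C9 stretched there?

For reference, the reactant shows C6-C9 of length 1.32 Å at the reactant end of the path. The transition state shows C6-C8 of length 2.32 Å in the transition state, alongside C6-C9 at 1.35 Å in the transition state. The product shows a C6-C8 length of 1.51 Å in the path's last minimum and C6-C9 at 1.49 Å at the path's end.

Now the energies: what is the barrier, and where does the step finish? For these numbers, gas-phase free energy (298 K and 1 atm, Grimme's treatment of low modes) is meant, measured from the path's first minimum. Energies and coordinates rest on a neural network potential named OrbMol v2. The closure of the ring has a 4.5 kcal/mol barrier. For the step as a whole, the computation returns a reaction energy that comes to -38.7 kcal/mol from start to end of the path. The path was traced from a single initial conformer. The potential stands in for ωB97M-V with def2-TZVPD.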